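Study note, for later: how much does this step cost, and how close are the two reacting carbons at its transition state?

The step as drawn: `[c:1]1cc(Cl)c(nc1N(C[CH:4]=[CH2:6])C(=O)c1cccc(C(F)(F)F)c1)C>>[CH:4]1[CH2:6][c:1]2c(nc(C)c(c2)Cl)N(C1)C(=O)c1cccc(c1)C(F)(F)F`

Reading the structures comes before anything else. C1 is the pyridine ring carbon with the open valence, and it sits next to the ring carbon that carries the amide nitrogen. On its other side C1 has a ring carbon bearing hydrogen, and beyond that comes the ring carbon with the chlorine; a methyl group stands on the ring carbon beside the ring nitrogen. The amide nitrogen also holds the allyl group and a benzoyl group with a trifluoromethyl group on it. C4 and C6 are the alkene carbons, and C6 is the terminal one. C6-C1 forms. C6-C4 drops to a single bond. In the product the open valence sits on C4.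

The reaction is a six-membered ring closure by an aryl radical onto an allyl group.

How close do C6 and C1 come at the transition state? The computed saddle point has a C6-C1 length of 2.32 Å in the transition state, and the product has C6-C1 measuring 1.51 Å at the path's end.

Does the alkene bond at the saddle point look like the reactant's or like the product's? Here are the three pictures side by side: C6-C4 measuring 1.32 Å at the start of the path, C6-C4 measuring 1.35 Å in the transition state and C6-C4 measuring 1.49 Å at the path's product end.

Now the energies. For these notes, the zero is the minimum on the reactant side, with gas-phase electronic energy. Behind the energies and structures stands OrbMol v2, a neural network potential.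

How high is the climb? The computation yields a 4.3 kcal/mol barrier. The path started from a single starting conformer.

And where does the step finish? It comes out with a reaction energy of -41.3 kcal/mol, from the first minimum to the last. The potential approximates ωB97M-V with def2-TZVPD.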